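Begin at the reactant end of the path, before any bond has started to change, and take the step as drawn: `CC[C:2](=[O:4])/[C:3](F)=[C:9](/C)[O:5][SiH:8](C)C>>CC/[C:2]([O:4][SiH:8](C)C)=[C:3](\F)[C:9](C)=[O:5]`. The step drawn here, read from left to right, is a 1,5-shift of a silyl group between the two oxygens of a silyl enol ether of a 1,3-dicarbonyl compound.

What do you have in front of you on the left? Look at the chain of three carbons in the middle: C2, C3 and C9. C2 is a ketone carbon: it carries an ethyl group, is double-bonded to O4 and is singly bonded to C3. C3 carries a fluorine atom and is double-bonded to C9. C9 carries a methyl group and a single bond to O5. O5 is bonded in turn to Si8, and Si8 carries one hydrogen and two methyl groups. You are looking at a ketone at one end of the chain and a silyl enol ether at the other, with the fluorine on the carbon between them.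

Which atom moves? Si8 moves, from O5 to O4. O4-Si8 forms and O5-Si8 breaks: one new bond to silicon, one lost. And what happens to the atoms between the two oxygens? C2-C3 rises to a double bond, and C9-O5 rises to a double bond. O4-C2 drops to a single bond, and C3-C9 drops to a single bond.

What stands on the right, then? C2 carries the ethyl group, a single bond to O4 and a double bond to C3. O4 carries the dimethylsilyl group. C3 carries its fluorine atom and is singly bonded to C9. C9 carries the methyl group and is double-bonded to O5, which makes it the ketone carbon of the product. The two ends of the chain have exchanged roles: the ketone now carries the methyl group, and the silyl enol ether carries the ethyl group. Reactant and product are isomers.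

How far have O4-Si8 and O5-Si8 come at the saddle point, and where does that place this step among its class?

Energies are electronic, at B3LYP-D3(BJ)/def2-SVP in the gas phase, counted from the minimum at the reactant end of the path; how far a bond has come means the share made of its change in Wiberg bond order between the path's two ends. This step's barrier is 9.3 kcal/mol and its reaction energy +0.4 kcal/mol. The saddle point has O4-Si8 at 1.94 Å (bond order 0.45) and O5-Si8 at 1.92 Å (bond order 0.45). The 31 steps of its class, computed alike, have a median of 50% for how far the two forming and breaking bonds have come at the saddle point, and eight of ten lie between 49% and 50%; here it is 49% on the mean: this step lies at the lower edge of that span, within a point of its end. Up to a reaction energy of +0.7 kcal/mol, their median, these steps make up the less uphill half, with saddle points at a median of 49%; the other half at 50%: within a point of each other: in this class the two halves do not part; this step is of the less uphill half. Three classes computed alike, in the order of their median reaction energies, each with that median and with the median of how far the bonds have come at its saddle points: 58 steps of the kind a 1,3-dipolar cycloaddition of an azomethine imine to an alkyne: -58.4 kcal/mol, 24%; 138 steps of the kind a transfer of two hydrogens from formic acid to a carbonyl group, drawn as one step: -16.9 kcal/mol, 42%; this step's own class, 31 steps: +0.7 kcal/mol, 50%. On a next step of this step's class allow for one point to either side of the class's median: eight of ten or more of its steps lie within that.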